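Picture what the forecaster had on the desk: the ring `C=[C:3]1[N:7]=[N:2][CH:5]=[C:1]1C`, the open chain `C=[C:3]=[C:1](C)[CH:5]=[N+:2]=[N-:7]`, and the list of bonds that change. No energy, no distance, no bond order was in view. What can you read off those two drawings yourself? The ring has five atoms, with C3 bonded to N7, N7 to N2, N2 to C5, C5 to C1, and C1 back to C3. C3 carries a methylene group outside the ring, and C1 carries a methyl group. In the step C3-N7 breaks, and the ring is gone. In the drawn product C3 is the middle carbon of an allene, and N7 is the terminal nitrogen of a diazo group attached at C5.

How did the reasoning go from there? The forecaster reasoned that turning the methylene-bearing ring carbon into a cumulated allene carbon would cost energy. It thought that a diazo compound should lie above its cyclic isomer. The forecaster concluded that the opening should be an energetic climb, and it reasoned that the barrier should lie above that climb because the closing direction would need an activation of its own. The forecaster inferred that an uphill step should have a transition state looking like the open chain. It pictured C3-N7 as stretched beyond a bonding contact at that point.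

Now to the calculation, geometry before energy. For the course of the opening, the path runs in one stage. How long is the breaking bond? The calculation gives a C3-N7 distance of 1.43 Å at the reactant end of the path and a C3-N7 distance of 2.24 Å at the transition state. A word on conventions for what comes next: the bond orders are of Wiberg's kind, in the IAO basis and the charges are IAO charges, at B3LYP-D3(BJ)/def2-SVP. The calculation gives a C3-N7 bond order of 0.35 at the transition state, and C3-N7 has made 72% of its change in bond order. Around the former ring it finds an N7-N2 bond order of 2.14, a C3-C1 bond order of 1.54 and a C1-C5 bond order of 1.28. What about the charge on the two atoms that part? On nitrogen the calculation puts -0.16 e on N7 at the reactant end of the path and -0.09 e on N7 at the transition state. On carbon it puts 0.08 e on C3 at the reactant end of the path and -0.08 e on C3 at the transition state.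

Now you need energies, and here is how they are counted: energies are given in electronic energy at ωB97M-V/def2-TZVP//B3LYP-D3(BJ)/def2-SVP in the gas phase, unless something else is named, and a barrier is counted from the minimum at the reactant end of the path. For the two ends of the path the calculation gives a reaction energy of 29.8 kcal/mol in electronic energy between the minima at the two ends of the path at ωB97M-V/def2-TZVP//B3LYP-D3(BJ)/def2-SVP in the gas phase. How high is the saddle point? The calculation gives a barrier of 50.8 kcal/mol in electronic energy above the minimum at the reactant end of the path at ωB97M-V/def2-TZVP//B3LYP-D3(BJ)/def2-SVP in the gas phase.

That leaves the verdicts, item by item. On the position along the path: the blind forecast that the transition state would be late holds: this is a late transition state. On the breaking bond: the blind forecast of 2.08 Å for C3-N7 at the transition state came out 0.16 Å too short. On the height: the blind forecast of 31.0 kcal/mol for the barrier in electronic energy above the minimum at the reactant end of the path at ωB97M-V/def2-TZVP//B3LYP-D3(BJ)/def2-SVP in the gas phase came out 19.8 kcal/mol too low.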